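`C/[N:8]=[N+:2](\C)[N-:1]c1ccc(Br)cc1.Cl[C:4]#[CH:6]`

I start with what is drawn. N1 carries the negative charge and the bromophenyl group. N2, next to it, carries the positive charge and a methyl group. N8 carries a second methyl group and is double-bonded to N2. On the alkyne, C4 carries the chlorine and C6 carries a hydrogen.

The step as drawn: `C/[N:8]=[N+:2](\C)[N-:1]c1ccc(Br)cc1.Cl[C:4]#[CH:6]>>C[N:8]1[N:2](C)[N:1](c2ccc(Br)cc2)[CH:6]=[C:4]1Cl`

The step drawn here, read from left to right, is a 1,3-dipolar cycloaddition of an azimine to an alkyne.

I count the changes. Two bonds form: N8-C4 and N1-C6. N8-N2 drops to a single bond. The new ring holds five atoms: N8, N2, N1, C6 and C4.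

How high should the barrier be? The forecaster reasoned that the dipole was electron-rich and poorly stabilised. It expected the nitrogen lone pairs to be available. The forecaster judged the chlorinated alkyne a good acceptor. It reasoned that bending the linear alkyne would cost energy. It still expected so reactive a dipole to react readily.

And the reaction energy? The forecaster argued that the triple bond would give way to a ring alkene with a large gain. It expected the dipole to give up only weak charge-separated stabilisation. It thought that repulsion among the three adjacent nitrogens would offset part of the gain.

Now I need a number. Unless something else is named, an energy here is an electronic energy at ωB97M-V/def2-TZVP on geometries from B3LYP-D3(BJ)/def2-SVP in the gas phase, and a barrier is counted from the separated molecules.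

For this saddle point the calculation gives a barrier of 12.8 kcal/mol in electronic energy above the separated molecules at ωB97M-V/def2-TZVP//B3LYP-D3(BJ)/def2-SVP in the gas phase.

The blind forecast of 13.0 kcal/mol for the barrier in electronic energy above the separated molecules at ωB97M-V/def2-TZVP//B3LYP-D3(BJ)/def2-SVP in the gas phase was 0.2 kcal/mol too high, which counts as a hit.

I keep the saddle point and change the kind of energy. Adding zero-point energy, I get a barrier of 13.6 kcal/mol in electronic energy with zero-point energy above the separated molecules at ωB97M-V/def2-TZVP//B3LYP-D3(BJ)/def2-SVP in the gas phase.

The enthalpy of activation is the difference in enthalpy between the saddle point and the separated molecules.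

Here that comes to a barrier of 13.1 kcal/mol in enthalpy above the separated molecules at ωB97M-V/def2-TZVP//B3LYP-D3(BJ)/def2-SVP in the gas phase.

Next I take a barrier of 24.9 kcal/mol in free energy (harmonic, 1 atm) above the separated molecules at ωB97M-V/def2-TZVP//B3LYP-D3(BJ)/def2-SVP in the gas phase.

The low modes get their own treatment, and I find a barrier of 25.4 kcal/mol in free energy (low modes after Grimme, 1 atm) above the separated molecules at ωB97M-V/def2-TZVP//B3LYP-D3(BJ)/def2-SVP in the gas phase.

I switch the standard state and reach a barrier of 23.0 kcal/mol in free energy (harmonic, 1 M) above the separated molecules at ωB97M-V/def2-TZVP//B3LYP-D3(BJ)/def2-SVP in the gas phase.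

With both treatments in place, I have a barrier of 23.5 kcal/mol in free energy (low modes after Grimme, 1 M) above the separated molecules at ωB97M-V/def2-TZVP//B3LYP-D3(BJ)/def2-SVP in the gas phase.

Now the method. With the saddle point and the minima on both sides kept as optimised at B3LYP-D3(BJ)/def2-SVP, the barrier in electronic energy above the separated molecules in the gas phase comes to 7.6 kcal/mol at B3LYP-D3(BJ)/def2-SVP, 14.9 kcal/mol at B3LYP/6-31G(d), 12.1 kcal/mol at B3LYP-D3(BJ)/def2-TZVP, 13.6 kcal/mol at M06-2X/def2-TZVP and 12.8 kcal/mol at ωB97M-V/def2-TZVP.

I take the shifts one at a time. Going from B3LYP-D3(BJ)/def2-SVP to B3LYP/6-31G(d)//B3LYP-D3(BJ)/def2-SVP, in electronic energy in the gas phase, raises the barrier, counted from the separated molecules, by 7.3 kcal/mol.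

The next one: going from B3LYP-D3(BJ)/def2-SVP to B3LYP-D3(BJ)/def2-TZVP//B3LYP-D3(BJ)/def2-SVP, in electronic energy in the gas phase, raises the barrier, counted from the separated molecules, by 4.5 kcal/mol.

The third: going from B3LYP-D3(BJ)/def2-SVP to M06-2X/def2-TZVP//B3LYP-D3(BJ)/def2-SVP, in electronic energy in the gas phase, raises the barrier, counted from the separated molecules, by 6.0 kcal/mol.

Solvent comes last. Going from the gas phase to a conductor-like polarizable continuum model of toluene at B3LYP-D3(BJ)/def2-SVP, in electronic energy, raises the barrier, counted from the separated molecules, by 1.7 kcal/mol.

With the second model, going from the gas phase to the SMD (solvation model based on density) continuum model of toluene at B3LYP-D3(BJ)/def2-SVP, in electronic energy, moves the barrier, counted from the separated molecules, by 0.4 kcal/mol, which counts as about the same.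

I turn to the other solvent. Going from the gas phase to a conductor-like polarizable continuum model of acetonitrile at B3LYP-D3(BJ)/def2-SVP, in electronic energy, raises the barrier, counted from the separated molecules, by 3.2 kcal/mol.

Its second model completes the set: going from the gas phase to the SMD (solvation model based on density) continuum model of acetonitrile at B3LYP-D3(BJ)/def2-SVP, in electronic energy, raises the barrier, counted from the separated molecules, by 1.7 kcal/mol.

Where does the step lead?

The path closes with a reaction energy of -59.0 kcal/mol in electronic energy between the minima at the two ends of the path at B3LYP-D3(BJ)/def2-SVP in the gas phase.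

It also shows a reaction energy of -60.6 kcal/mol in electronic energy between the minima at the two ends of the path at ωB97M-V/def2-TZVP//B3LYP-D3(BJ)/def2-SVP in the gas phase.

The separated molecules give a reaction energy of -71.5 kcal/mol in electronic energy between the separate, relaxed molecules of the two sides at ωB97M-V/def2-TZVP//B3LYP-D3(BJ)/def2-SVP in the gas phase.

The blind forecast of -48.0 kcal/mol for the reaction energy in electronic energy between the separate, relaxed molecules of the two sides at ωB97M-V/def2-TZVP//B3LYP-D3(BJ)/def2-SVP in the gas phase was 23.5 kcal/mol too high.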